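`CN(C)/[CH:1]=[CH:3]/[O:5][CH2:8]/[CH:6]=[CH:9]/C`

Two bonds have to be dealt with before anything else can be asked. C1-C9 forms, and O5-C8 breaks. The starting molecule is `CN(C)/[CH:1]=[CH:3]/[O:5][CH2:8]/[CH:6]=[CH:9]/C`: an enol ether oxygen, O5, carries on one side the vinyl unit of C3 and C1, with a dimethylamino group on C1, and on the other side the methylene C8 of a crotyl chain that runs through C6 to C9. The product is `CN(C)[C@H:1]([C@@H:9](C)[CH:6]=[CH2:8])[CH:3]=[O:5]`.

What else has to shift for the valences to close? C3-O5 rises to a double bond, giving the aldehyde. C8-C6 rises to a double bond, giving the terminal vinyl group. C1-C3 drops to a single bond. C6-C9 drops to a single bond. Both C1 and C9 end as stereocentres.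

What shape does the saddle point take? In the optimised structure the reacting atoms form a ring of six atoms, a chair. That geometry, and the minima on both sides of it, were found at B3LYP-D3(BJ)/def2-SVP; the other levels are single points on those structures.

How high is the barrier, and how does the number depend on the level named with it? A convention has to be fixed beforehand: energies are given in electronic energy at B3LYP-D3(BJ)/def2-SVP in the gas phase, unless something else is named, and a barrier is counted from the reactant at its lowest located minimum.

What does the step to another level do? By the single points, in electronic energy in the gas phase, the change from B3LYP-D3(BJ)/def2-SVP to M06-2X/6-31G(d)//B3LYP-D3(BJ)/def2-SVP raises the barrier, counted from the reactant at its lowest located minimum, by 8.9 kcal/mol. For the remaining level, in electronic energy in the gas phase, the change from B3LYP-D3(BJ)/def2-SVP to ωB97X-D/6-311+G(d,p)//B3LYP-D3(BJ)/def2-SVP raises the barrier, counted from the reactant at its lowest located minimum, by 5.5 kcal/mol.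

And the barriers themselves, in that order of levels? With the saddle point and the minima on both sides kept as optimised at B3LYP-D3(BJ)/def2-SVP, the barrier in electronic energy above the reactant at its lowest located minimum in the gas phase comes to 21.1 kcal/mol at B3LYP-D3(BJ)/def2-SVP, 30.1 kcal/mol at M06-2X/6-31G(d) and 26.7 kcal/mol at ωB97X-D/6-311+G(d,p).

What about the energy between the two sides? At the geometry's own level the calculation gives a -10.8 kcal/mol reaction energy in electronic energy between the separate, relaxed molecules of the two sides at B3LYP-D3(BJ)/def2-SVP in the gas phase. Next stands a -12.1 kcal/mol reaction energy in electronic energy between the separate, relaxed molecules of the two sides at M06-2X/6-31G(d)//B3LYP-D3(BJ)/def2-SVP in the gas phase. The series closes with a -14.8 kcal/mol reaction energy in electronic energy between the separate, relaxed molecules of the two sides at ωB97X-D/6-311+G(d,p)//B3LYP-D3(BJ)/def2-SVP in the gas phase.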